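`CC(=O)C1(C(C)=O)CC[C:2](=[O+:3][O-:9])[CH2:7]C1`

Study notes, one step. C2 is a ring carbon and carries the reacting unit: a double bond to O3, which bears the formal plus charge, and beyond O3 the end oxygen O9, which bears the formal minus charge. Next to C2 stands C7, a ring methylene holding H7 and a second hydrogen. Across the six-membered carbocycle from C2 lies a quaternary carbon with two acetyl groups; one methylene links it to C7, and two methylenes link it to C2. The reaction as drawn: `CC(=O)C1(C(C)=O)CC[C:2](=[O+:3][O-:9])[CH2:7]C1>>CC(=O)C1(C(C)=O)CC[C:2]([O:3][OH:9])=[CH:7]C1`. The step drawn here, read from left to right, is a 1,4-shift of a hydrogen from the syn alkyl group of a carbonyl oxide to its end oxygen. At the hydrogen, the H7-C7 bond breaks and the H7-O9 bond forms. In the same step, C7-C2 rises to a double bond and C2-O3 drops to a single bond. The product is a neutral cyclohexene: C2 now bears a hydroperoxy group with the former H7 on O9, and C7 bears one hydrogen. B3LYP-D3(BJ)/def2-SVP, gas phase, for energies, geometries and harmonic frequencies alike; in this class one molecule passes through the saddle point, and both barriers count from the reactant at its lowest located minimum. No vibration is ever at rest; what all of them keep at absolute zero is the zero-point energy, and its change enters the barrier. In electronic energy the barrier is 14.3 kcal/mol, with zero-point energy 11.7 kcal/mol: this step's correction comes to -2.6 kcal/mol. Counted over 63 of the class's steps, the correction has a median of -2.7 kcal/mol; the middle four fifths reach from -3.1 kcal/mol to -2.4 kcal/mol; the step told here lies inside that range. Once 2.7 kcal/mol was taken off, the electronic barrier came within the margin, 0.4 kcal/mol, of the barrier with zero-point energy in at least four of five counted steps; estimate a further step likewise. 14.3 kcal/mol less 2.7 kcal/mol leaves 11.6 kcal/mol; computed: 11.7 kcal/mol; the gap, 0.1 kcal/mol, lies inside the margin.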